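`Fc1ccccc1[C@:4]12O[C@H:1]([CH:7]=[CH:6]1)[C:3](C(F)(F)F)=[C:8]2C(F)(F)F`

C4-C6 and C1-C7 are the two bonds to look at in `Fc1ccccc1[C@:4]12O[C@H:1]([CH:7]=[CH:6]1)[C:3](C(F)(F)F)=[C:8]2C(F)(F)F>>Fc1ccccc1-[c:4]1o[cH:1][c:3](C(F)(F)F)[c:8]1C(F)(F)F.[CH:6]#[CH:7]`. The step drawn here, read from left to right, is a retro-Diels-Alder loss of an alkyne from a 7-oxanorbornadiene to a furan. On the left stands one bicyclic molecule, with C4 and C1 as its two bridgeheads. Three bridges join them: the ring oxygen, the pair C8 and C3 with a double bond between them, and the pair C6 and C7 with a double bond between them. C4 bears a phenyl ring that has a fluorine ortho to the point of attachment, and C1 bears a hydrogen. C3 and C8 each hold a trifluoromethyl group, while C6 and C7 each hold one hydrogen. On the right stand two molecules. One is acetylene, made of C6, C7 and their two hydrogens. The other is the substituted furan, closed through the ring oxygen from C4, C8, C3 and C1. C4-C6 breaks and C1-C7 breaks, and both of these bonds tie a bridgehead to the bridge that has only hydrogens on it. No pair of atoms that is unbonded on the left is bonded on the right. In the furan as drawn with alternating bonds, C4-C8 rises to a double bond, C3-C1 rises to a double bond, and C8-C3 drops to a single bond. C7-C6 becomes a triple bond. C4 and C1 are stereocentres on the left, and neither is a stereocentre on the right. The geometries, the harmonic frequencies and the energies all come from one level, B3LYP-D3(BJ)/def2-SVP in the gas phase; the class is one in which one molecule becomes two; the two reaction energies told here are taken between the separate, relaxed molecules of the two sides, as the product side's energy less the reactant side's; free energies are for ideal gases at 298.15 K, each species at 1 atm. This step's reaction energy is 13.4 kcal/mol in electronic energy and -0.7 kcal/mol in free energy: a correction of -14.1 kcal/mol. One molecule ends as two, so vibration has turned into free motion: the entropy term alone comes to -11.6 kcal/mol; beside the entropy term stands -2.5 kcal/mol of zero-point energy and thermal enthalpy. Over all 8,144 computed steps in which one molecule becomes two, whatever their class, none larger than 24 non-hydrogen atoms, the median correction is -15.1 kcal/mol, four in five from -17.1 kcal/mol to -13.3 kcal/mol; for a similar step of a class not counted here: take 15.1 kcal/mol off its electronic reaction energy; margin 2.0 kcal/mol. The margin is too narrow for some kinds of splitting, though, which take off about 18 kcal/mol. Counting this class alone, 242 steps give a median correction of -15.6 kcal/mol, four in five between -17.3 kcal/mol and -14.8 kcal/mol; the step told here stands over that range. The class's rule gives a further step's reaction energy in free energy as its electronic reaction energy less 15.6 kcal/mol, give or take 1.7 kcal/mol, as far as that range reaches from the median; neither margin says how accurate a reaction energy is at this level: each measures the spread of the correction. Worked on this step, the rule by the count of molecules gives -1.7 kcal/mol; computed: -0.7 kcal/mol; 1.0 kcal/mol apart, inside the count's margin of 2.0 kcal/mol. By the class's rule the estimate is 13.4 kcal/mol less 15.6 kcal/mol, or -2.2 kcal/mol: a gap of 1.5 kcal/mol to the computed -0.7 kcal/mol, inside that rule's margin of 1.7 kcal/mol; here the coarser rule comes nearer; a step beyond the end of the class's range that lies nearer the median can still lie inside the class's margin, which is that range's longer side.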